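Let me read the drawings. One azide, `N#Cc1ccc(N=[N+]=[N-])cc1`, meets two alkenes. The cyanomethyl member is `N#Cc1ccc([N:6]=[N+:7]=[N-:2])cc1.N#CC[CH:1]=[CH2:8]>>N#CC[C@H:1]1[N:2]=[N:7][N:6](c2ccc(C#N)cc2)[CH2:8]1`. The nitro member is `N#Cc1ccc([N:6]=[N+:7]=[N-:2])cc1.O=[N+]([O-])[CH:1]=[CH2:8]>>N#Cc1ccc([N:6]2[N:7]=[N:2][C@H:1]([N+](=O)[O-])[CH2:8]2)cc1`. On the azide, N6 bears the aryl ring with its para cyano group, and N2 is the terminal nitrogen. On each alkene, C8 is a bare methylene end. C1 carries the group that varies. In the cyanomethyl member, a saturated carbon stands between C1 and the cyano group. In the nitro member, the nitrogen of the nitro group sits directly on C1. That puts the change on an atom that gains a bond. N2-C1 forms at C1. N6-C8 forms at the other alkene carbon. Both products hold a five-membered ring. I am settled on that reading.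

What would the structures lead one to expect? The forecaster judged the cyanomethyl alkene to be close to a plain terminal olefin, with a weak inductive assist and no conjugation. It reasoned that the nitro group would leave the alkene strongly electron-poor and conjugated. It thought the low-lying acceptor orbital of the nitroalkene would bring the barrier down. The forecaster expected the nitro member to have the lower barrier, and it guessed how wide the gap would be.

The setting, unless another is named: electronic energy, ωB97M-V/def2-TZVP//B3LYP-D3(BJ)/def2-SVP, the gas phase, with a barrier measured from the separated molecules. On the order of the two barriers, the blind forecast that the nitro member would have the lower barrier holds: the barrier in electronic energy above the separated molecules at ωB97M-V/def2-TZVP//B3LYP-D3(BJ)/def2-SVP in the gas phase for the nitro member, 16.6 kcal/mol, is lower than that for the cyanomethyl member, 18.0 kcal/mol. The barrier in electronic energy above the separated molecules at ωB97M-V/def2-TZVP//B3LYP-D3(BJ)/def2-SVP in the gas phase of the nitro member lies 1.4 kcal/mol below that of the cyanomethyl member. The blind forecast of 5.0 kcal/mol for the gap by which the nitro member would lie below the other, both barriers taken in electronic energy above the separated molecules at ωB97M-V/def2-TZVP//B3LYP-D3(BJ)/def2-SVP in the gas phase, came out 3.6 kcal/mol too large. I take one more reading of the two barriers before I leave the energies. The barrier in electronic energy above the separated molecules at B3LYP-D3(BJ)/def2-SVP in the gas phase for the cyanomethyl member, 11.9 kcal/mol, and that for the nitro member, 11.4 kcal/mol, are about the same.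

Now the transition states, one bond at a time. The group I changed stands on C1. The bond to ask about now is N2-C1. N2-C1 at the transition state of the cyanomethyl member, 2.13 Å, is shorter than that bond at the transition state of the nitro member, 2.19 Å. I turn to N6-C8. N6-C8 at the transition state of the cyanomethyl member, 2.13 Å, is longer than that bond at the transition state of the nitro member, 2.05 Å. Next I set the two bonds of each member side by side. N6-C8 at the transition state of the cyanomethyl member, 2.13 Å, and N2-C1, 2.13 Å, are about the same. N2-C1 at the transition state of the nitro member, 2.19 Å, is longer than N6-C8, 2.05 Å.

I leave the lengths here. By bond order is meant the Wiberg bond order in the IAO basis, at B3LYP-D3(BJ)/def2-SVP. The mean share of their change in bond order that the two forming bonds have made at the transition state of the cyanomethyl member, 36%, and that at the transition state of the nitro member, 36%, are about the same. Where on the path do these saddle points stand? The transition state is early in both members. How evenly do the two bonds change? The synchronicity at the transition state of the cyanomethyl member, 0.96, is larger than that at the transition state of the nitro member, 0.90. Where does each step end? The reaction energy in electronic energy between the separate, relaxed molecules of the two sides at ωB97M-V/def2-TZVP//B3LYP-D3(BJ)/def2-SVP in the gas phase for the cyanomethyl member, -31.7 kcal/mol, is lower than that for the nitro member, -28.9 kcal/mol.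

Does the N2-C1 distance go along with the barrier here?

In this pair the lower barrier in electronic energy above the separated molecules at ωB97M-V/def2-TZVP//B3LYP-D3(BJ)/def2-SVP in the gas phase goes with the longer N2-C1 distance at the transition state.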